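The bonds that have to be made and broken in this case can be read from one labelled equation, `C#[C:1]/[C:2](N)=[N:9]\[C:6](C)=O>>C#[C:1][C:6](C)=O.N[C:2]#[N:9]`. C6-C1 forms, C2-C1 breaks and C6-N9 breaks. Beside these three stands C2-N9, which is drawn double on the left of the equation and triple on the right.

The reactant `C#[C:1]/[C:2](N)=[N:9]\[C:6](C)=O` is one open chain. C2 carries the ethynyl group through C1, carries an amino group, and is joined to N9; N9 in turn carries the acetyl group through C6. On the right stand two molecules. In `C#[C:1][C:6](C)=O` the ethynyl group is attached to the acetyl carbon C6, and in `[N:9]#[C:2]N` C2 keeps its amino group and N9 is the end of a cyano group. C6 thus exchanges N9 for C1 as a neighbour, and one molecule gives two. The triple bond of the ethynyl group, the carbon-oxygen double bond and the methyl group on C6 are drawn alike on both sides and stand outside the changes. The reacting atoms C1, C2, N9 and C6 form a ring of four atoms at the transition state, and each bond named above is one side of that ring.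

Three matters stay open. How high is the barrier of this step? Where along the path does the transition state lie? And do C6-N9 and C6-C1 change together or one after the other, and where along the path does each bond reach its midpoint?

To answer them, the path is followed from the reactant end to the product end, through the stretch in which the bonds change. One convention covers the energies: barriers are counted from the minimum at the reactant end of the path; unless something else is named they are given in electronic energy, in the gas phase, at B3LYP-D3(BJ)/def2-SVP. A second covers the bonds: the charges are IAO charges and the bond orders are of Wiberg's kind, in the IAO basis.

Three distances are the ones to watch: the gap between C6 and C1, and the bonds C2-C1 and C6-N9. In the computed path, at 3% of the stretch of the path in which the bonds change the electronic energy at B3LYP-D3(BJ)/def2-SVP in the gas phase is 21.5 kcal/mol above the minimum at the reactant end of the path, with C6-C1 at 2.28 Å (bond order 0.04), C2-C1 at 1.45 Å (1.04), C6-N9 at 1.48 Å (0.96).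

The next place to look is the top of the climb, the saddle point with its ring of four atoms. The climb to that saddle point is a barrier in electronic energy above the minimum at the reactant end of the path at B3LYP-D3(BJ)/def2-SVP in the gas phase that comes to 85.6 kcal/mol. Beside it stands a barrier in electronic energy above the minimum at the reactant end of the path at ωB97M-V/def2-TZVP//B3LYP-D3(BJ)/def2-SVP in the gas phase that comes to 87.1 kcal/mol.

Its position on the path comes next: the transition state lies at 51% of the stretch of the path in which the bonds change, and judged by how far the bond changes have come, the transition state is central. The remaining matter concerns the sequence of the bond changes. Along the path the bonds change in one stage. For the two bonds at C6, along the path C6-N9 and C6-C1 change together. Each of the three bonds has its own midpoint on that stretch: C6-C1 is half changed at 48% of the stretch of the path in which the bonds change, C2-C1 is half changed at 52% of that stretch, and C6-N9 is half changed at 44% of that stretch.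

The same three distances are then read once more on the other side of the saddle point. At 99% of the stretch of the path in which the bonds change the electronic energy at B3LYP-D3(BJ)/def2-SVP in the gas phase is 42.9 kcal/mol above the minimum at the reactant end of the path, with C6-C1 at 1.49 Å (bond order 0.97), C2-C1 at 2.41 Å (0.04), C6-N9 at 2.34 Å (0.05). The point at 99% of that stretch is not the path's end: its energy stands 21.5 kcal/mol above the minimum at the product end of the path. The calculation gives a reaction energy of 21.4 kcal/mol in electronic energy between the minima at the two ends of the path at B3LYP-D3(BJ)/def2-SVP in the gas phase.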